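Two bonds have to break in `C[C@@H:5]1[CH2:2][O:1][C:9]1=O>>C[CH:5]=[C:9]=O.[CH2:2]=[O:1]`: C5-C2 and O1-C9. As drawn, from left to right, this step is a [2+2] cycloreversion of a beta-lactone to a ketene and a carbonyl compound. The beta-lactone `C[C@@H:5]1[CH2:2][O:1][C:9]1=O` is a four-membered ring of O1, C2, C5 and C9. C9 is the ring's carbonyl carbon, bonded to O1 and C5 and carrying the exocyclic oxygen. C2 is a methylene between O1 and C5. C5 carries a methyl group and one hydrogen, and it is the one stereocentre as drawn. The other side has two separate molecules. The ketene `C[CH:5]=[C:9]=O` holds C5 and C9: C5-C9 rises to a double bond, and C5 is no stereocentre there. Formaldehyde `[CH2:2]=[O:1]` holds C2 and O1: C2-O1 rises to a double bond. The product side joins no pair of atoms that was unbonded in the ring. A reaction energy is the difference between the separate, relaxed molecules of the two sides; only the level of the energy changes: the geometries are those of B3LYP-D3(BJ)/def2-SVP; all energies are electronic energies in the gas phase. From B3LYP-D3(BJ)/def2-SVP to ωB97M-V/def2-TZVP this step's reaction energy goes from 37.7 kcal/mol to 38.5 kcal/mol; the shift is +0.8 kcal/mol. For this class (167 counted steps), the median shift is +1.3 kcal/mol, with eight of ten between 0.0 kcal/mol and +1.8 kcal/mol; this step is among those counted and lies inside that span. With a further step of this class in hand, the reaction energy at ωB97M-V/def2-TZVP is estimated as the one at B3LYP-D3(BJ)/def2-SVP plus 1.3 kcal/mol; the margin is 1.3 kcal/mol, that span's farthest reach from its median; the margin tells how well the one level can stand in for the other in this class, not how accurate either is. Worked on this step, 37.7 kcal/mol plus 1.3 kcal/mol makes 39.0 kcal/mol, against 38.5 kcal/mol at ωB97M-V/def2-TZVP; the difference, 0.5 kcal/mol, is inside the margin.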